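The drawing places a small set of groups at the reacting atoms: `C[C:8]#[N+:6][CH2-:1].C[C:5]#[C:2]c1cccc([N+](=O)[O-])c1>>C[C:8]1=[N:6][CH2:1][C:2](c2cccc([N+](=O)[O-])c2)=[C:5]1C`. As drawn, from left to right, this step is a 1,3-dipolar cycloaddition of a nitrile ylide to an alkyne.

On the left stand two molecules. In the nitrile ylide the reacting chain runs from C1 through N6 to C8. C1 is a methylene end with two hydrogens and the formal negative charge, N6 carries the formal positive charge and bears no substituent beyond these two carbons, and C8 bears a methyl group. The two reacting carbons of the alkyne bear different groups. C5 has a methyl group, and C2 has an aryl group, a benzene ring with a nitro group meta to the point where C2 is attached.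

On the right stands one molecule, a five-membered ring with one nitrogen atom. Its members in sequence are C8, N6, C1, C2 and C5. Two bonds form: C8-C5 joins the two methyl-bearing carbons, and C1-C2 joins the methylene end to the aryl-bearing carbon. No bond breaks outright. C5-C2, a triple bond on the left, is a double bond on the right. N6 and C8, triply bonded on the left, are doubly bonded on the right. The formal charges at C1 and N6 are absent from the product. The two methyl groups stand on neighbouring ring atoms, C8 and C5, and the aryl group stands on C2, next to C1.

All energies are electronic energies in the gas phase; the geometries come from B3LYP-D3(BJ)/def2-SVP and stay the same at both levels; reaction energies are differences between the separate, relaxed molecules of the two sides. At B3LYP-D3(BJ)/def2-SVP this step's reaction energy is -91.3 kcal/mol; at ωB97M-V/def2-TZVP it is -95.3 kcal/mol; that is a shift of -4.0 kcal/mol. In this class, with 296 steps counted, the median shift is -2.9 kcal/mol and eight of ten fall between -4.5 kcal/mol and -2.2 kcal/mol; among those counted, this step lies inside that span. For a further step in this class, take 2.9 kcal/mol off the value at B3LYP-D3(BJ)/def2-SVP, and the result estimates that step's reaction energy at ωB97M-V/def2-TZVP, usually to within 1.6 kcal/mol, as far as that span reaches from the median; it is the shift's spread that the margin measures: how near either level comes to the true value is another matter. For this step the rule yields -91.3 kcal/mol less 2.9 kcal/mol, that is -94.2 kcal/mol; the value computed at ωB97M-V/def2-TZVP is -95.3 kcal/mol, a gap of 1.1 kcal/mol, inside the margin.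

How often such an estimate holds was counted on some computed cases of the class; for further cases it may hold less often.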